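Before any energy, what does the drawing settle? `CC[C:8](C)=[N+:9]=[N-:5].COC(=O)OC[C:4]#[CH:2]>>CC[C@:8]1(C)[N:9]=[N:5][C:4](COC(=O)OC)=[CH:2]1` joins the diazo carbon C8, which carries a methyl and an ethyl group, to the terminal alkyne carbon C2, and joins the end nitrogen N5 to the inner alkyne carbon C4. C2 carries a hydrogen, and C4 carries a methylene group. Which group is varied? In `[CH:2]#[C:4]COC(=O)OC` that methylene is bonded to the oxygen of the methoxycarbonyloxy group. In `[CH:2]#[C:4]CCC(=O)OC` it is bonded to a second methylene, which carries the ester group. The change sits on neither a reacting atom nor a neighbour of one: it stands two bonds from C4.

What should a swap that remote do? The forecaster reasoned that the diazo compound would act as a nucleophilic dipole, and that anything pulling density out of the triple bond should lower the barrier. It reasoned that the oxygen would withdraw density through the chain of bonds and make the triple bond a somewhat better acceptor. The carbonyl of the other chain should have its pull heavily attenuated. The forecaster expected a lower barrier for the methoxycarbonyloxy member. It expected a small but noticeable gap, since the effect would pass through one methylene.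

What follows is electronic energy at ωB97M-V/def2-TZVP on geometries from B3LYP-D3(BJ)/def2-SVP in the gas phase, with each barrier counted from the separated molecules, wherever nothing else is named. The blind forecast that the methoxycarbonyloxy member would have the lower barrier holds: the barrier in electronic energy above the separated molecules at ωB97M-V/def2-TZVP//B3LYP-D3(BJ)/def2-SVP in the gas phase for the methoxycarbonyloxy member, 7.9 kcal/mol, is lower than that for the (methoxycarbonyl)methyl member, 11.0 kcal/mol. How wide is the gap? The barrier in electronic energy above the separated molecules at ωB97M-V/def2-TZVP//B3LYP-D3(BJ)/def2-SVP in the gas phase of the methoxycarbonyloxy member lies 3.1 kcal/mol below that of the (methoxycarbonyl)methyl member. On the size of that gap, the blind forecast of 1.2 kcal/mol for the gap by which the methoxycarbonyloxy member would lie below the other, both barriers taken in electronic energy above the separated molecules at ωB97M-V/def2-TZVP//B3LYP-D3(BJ)/def2-SVP in the gas phase, came out 1.9 kcal/mol too small, which counts as a hit.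

A gap alone says nothing about the saddle points. What has to be known at each transition state is how far C8-C2 and N5-C4 have come, what charge sits on C8, N5, C2 and C4, and how evenly the two forming bonds change. Bond orders are Wiberg bond orders in the IAO basis and charges are IAO charges, at B3LYP-D3(BJ)/def2-SVP. Where on the path do the saddle points sit? The transition state is early in both members. Bond by bond and atom by atom, the two members are about the same in the mean share of their change in bond order that the two forming bonds have made, the charge on C8, the charge on N5, the charge on C2, the charge on C4 and the synchronicity, all at the transition state.

Where does each step end? Each ends in a five-membered ring of C8, N9, N5, C4 and C2, drawn for the first member as `CC[C@@]1(C)C=C(COC(=O)OC)N=N1`. For the energy of that ring, the reaction energy in electronic energy between the separate, relaxed molecules of the two sides at ωB97M-V/def2-TZVP//B3LYP-D3(BJ)/def2-SVP in the gas phase for the (methoxycarbonyl)methyl member, -60.4 kcal/mol, is higher than that for the methoxycarbonyloxy member, -63.6 kcal/mol.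

One question remains: how far does the gap in the barriers hang on the method? The barrier in electronic energy above the separated molecules at B3LYP-D3(BJ)/def2-SVP in the gas phase for the methoxycarbonyloxy member, 4.7 kcal/mol, is lower than that for the (methoxycarbonyl)methyl member, 6.6 kcal/mol.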